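`COc1cccc([C:9]2=[C:8](Cl)[C:2](=O)[C:6](=[O:3])[N:4]2C)c1`

The question is how this ring loses carbon monoxide and how high the barrier on that route stands.

The ring as drawn has five atoms: N4, C6, C2, C8 and C9. N4 carries a methyl group and sits between C6 and C9. C6 is a carbonyl carbon with O3 on it, and C2, its neighbour, is a second carbonyl carbon. C8 carries the chlorine and stands in a double bond to C9, and C9 carries a phenyl ring with a methoxy group. The step as drawn is `COc1cccc([C:9]2=[C:8](Cl)[C:2](=O)[C:6](=[O:3])[N:4]2C)c1>>COc1cccc(/[C:9]([C:8](Cl)=[C:2]=O)=[N:4]\C)c1.[C-:6]#[O+:3]`.

As drawn, from left to right, this step is a loss of carbon monoxide from a pyrrole-2,3-dione to an imidoylketene.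

Two bonds break, N4-C6 and C6-C2, so C6 leaves with O3 as carbon monoxide. N4-C9 rises to a double bond, C2-C8 rises to a double bond, C6-O3 rises to a triple bond, and C8-C9 drops to a single bond.

From the structures one would expect C6-C2 to be the weak link, since it joins two carbonyl carbons. The forecaster thought N4-C6 stronger, an amide bond held by the lone pair of nitrogen. C6-C2 should therefore stretch well ahead, and N4-C6 should give way only afterwards. The forecaster thought this unequal timing would give a path in two stages through one saddle point. The forecaster reasoned that the step would be demanding because a carbon-carbon bond and an amide bond would both have to go. The forecaster expected the open product side to lie above the closed ring in electronic energy, and the transition state should then be late.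

For the path itself, what follows is electronic energy at B3LYP-D3(BJ)/def2-SVP in the gas phase wherever nothing else is named, with each barrier counted from the minimum at the reactant end of the path. Throughout, bond orders are Wiberg bond orders in the IAO basis.

Take C6, the atom that holds N4-C6 and C6-C2: at 1% of the stretch of the path in which the bonds change the electronic energy at B3LYP-D3(BJ)/def2-SVP in the gas phase is 10.2 kcal/mol above the minimum at the reactant end of the path, with N4-C6 at 1.41 Å (bond order 1.08), C6-C2 at 1.69 Å (0.79).

Where does the transition state lie? The transition state comes at 61% of the stretch of the path in which the bonds change. The blind forecast that the transition state would be late holds: the two breaking bonds have made 77% of their change in bond order at the transition state, on average: by that measure (under 40% early, over 60% late) it is late; where it lies on the way, in per cent of the stretch, is another measure.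

Do N4-C6 and C6-C2 change together or one after the other? The blind forecast that C6-C2 would change before N4-C6 along the path has the numbers leaning for it: the lengths and bond orders near the two ends of the stretch put C6-C2 ahead, though not by enough on every measure for a firm call. The forecast that the path would run in two stages does not hold: along the path the bonds change in one stage.

How high is the barrier? The calculation puts the step at a 47.8 kcal/mol barrier in electronic energy above the minimum at the reactant end of the path at ωB97M-V/def2-TZVP//B3LYP-D3(BJ)/def2-SVP in the gas phase. Beside it stands a 51.1 kcal/mol barrier in electronic energy above the minimum at the reactant end of the path at B3LYP-D3(BJ)/def2-SVP in the gas phase. The blind forecast of 43.0 kcal/mol for the barrier in electronic energy above the minimum at the reactant end of the path at B3LYP-D3(BJ)/def2-SVP in the gas phase was 8.1 kcal/mol too low.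

Now to N4-C6 and C6-C2 once more: at 98% of the stretch of the path in which the bonds change the electronic energy at B3LYP-D3(BJ)/def2-SVP in the gas phase is 47.7 kcal/mol above the minimum at the reactant end of the path, with N4-C6 at 2.52 Å (bond order 0.11), C6-C2 at 2.78 Å (0.03).

At 98% of that stretch the path is not yet at its end: the energy there lies 4.2 kcal/mol above the minimum at the product end of the path.

The step carries a 43.5 kcal/mol reaction energy in electronic energy between the minima at the two ends of the path at B3LYP-D3(BJ)/def2-SVP in the gas phase. With the geometries unchanged, a better level, ωB97M-V/def2-TZVP, gives this step a reaction energy of +34.5 kcal/mol.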